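In `C[CH:2](C)[C:8](=O)[C:4](C)(C)[CH:7]=O>>C[C:4](C)=[C:8]=O.C[CH:2](C)[CH:7]=O`, C2-C7 forms, C4-C7 breaks and C2-C8 breaks, and C4-C8 rises to a double bond.

Read the reactant from its centre. C8 is the ketone carbon. It carries C2, the methine carbon of an isopropyl group, and C4, a quaternary carbon with two methyl groups and the aldehyde carbon C7. In the products, C7 has moved from C4 onto C2, and C2 has parted from C8. One product is a ketene, whose carbon-carbon double bond joins C4 and C8. The other is an aldehyde, with C7 as its carbonyl carbon and C2 bonded to it. At the saddle point the reacting atoms form a ring of four atoms: C2, C8, C4 and C7.

The saddle point and the minima on both sides were optimised at B3LYP-D3(BJ)/def2-SVP. Every other level here is a single point on those geometries. The level is B3LYP-D3(BJ)/def2-SVP in the gas phase and the energies are given in electronic energy, unless something else is named; a barrier is counted from the minimum at the reactant end of the path.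

Two questions are open. What does the dispersion term do to the barrier? And what does a change to M06-2X/def2-TZVP do to it?

Take the dispersion term first. At B3LYP-D3(BJ)/def2-SVP, in electronic energy, the D3(BJ) dispersion term moves the barrier, counted from the minimum at the reactant end of the path, by 0.2 kcal/mol, which counts as about the same.

The remaining level has another functional and another basis set. Going from B3LYP-D3(BJ)/def2-SVP to M06-2X/def2-TZVP//B3LYP-D3(BJ)/def2-SVP, in electronic energy in the gas phase, raises the barrier, counted from the minimum at the reactant end of the path, by 1.9 kcal/mol.

With both shifts told, how high is the barrier itself at each of the three levels? In the calculation, keeping the structures of the saddle point and of the minima on both sides as B3LYP-D3(BJ)/def2-SVP gave them, the barrier in electronic energy above the minimum at the reactant end of the path in the gas phase is 83.5 kcal/mol at B3LYP-D3(BJ)/def2-SVP, 83.7 kcal/mol at B3LYP/def2-SVP and 85.4 kcal/mol at M06-2X/def2-TZVP.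

How far apart, then, do the two ends of the path lie? The levels come in the same order. The optimised structures give a reaction energy in electronic energy between the minima at the two ends of the path at B3LYP-D3(BJ)/def2-SVP in the gas phase that comes to 22.3 kcal/mol. Next stands a reaction energy in electronic energy between the minima at the two ends of the path at B3LYP/def2-SVP//B3LYP-D3(BJ)/def2-SVP in the gas phase that comes to 19.8 kcal/mol. Then comes a reaction energy in electronic energy between the minima at the two ends of the path at M06-2X/def2-TZVP//B3LYP-D3(BJ)/def2-SVP in the gas phase that comes to 23.3 kcal/mol.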